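Two bonds have to be made in `CC[N:7]=[N+:1]=[N-:6].N#C[C:9]#[C:4]C#N>>CC[n:7]1[n:1][n:6][c:4](C#N)[c:9]1C#N`: N7-C9 and N6-C4. On the left we have `CC[N:7]=[N+:1]=[N-:6]`, where N7 carries the ethyl group and N6 stands at the open end of the three-nitrogen chain. Its partner is `N#C[C:9]#[C:4]C#N`, where C9 and C4 are the two alkyne carbons and each carries a cyano group. We also keep an eye on C9-C4, a triple bond on the left and a ring bond on the right, and on N1-N6, which lies in the open chain on the left and in the ring on the right. The right side, `CC[n:7]1[n:1][n:6][c:4](C#N)[c:9]1C#N`, has a five-membered ring of N7, N1, N6, C4 and C9, with the ethyl group on N7 and cyano groups on C4 and C9.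

The step drawn here, read from left to right, is a 1,3-dipolar cycloaddition of an azide to an alkyne.

The saddle point and the minima on both sides were optimised at B3LYP-D3(BJ)/def2-SVP, and every other level on our board is a single point on those geometries. So we put two questions up. How high is the barrier at each level? And what reaction energy goes with it?

Unless something else is named, barriers are counted from the separated molecules and given in electronic energy, in the gas phase, at B3LYP-D3(BJ)/def2-SVP.

We start with the level of the geometries, where the calculation gives a barrier that comes to 9.6 kcal/mol in electronic energy above the separated molecules at B3LYP-D3(BJ)/def2-SVP in the gas phase. For the step from end to end we write down a reaction energy of -71.6 kcal/mol in electronic energy between the separate, relaxed molecules of the two sides at B3LYP-D3(BJ)/def2-SVP in the gas phase.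

Next we take B3LYP/def2-SVP. On the board goes a barrier that comes to 16.2 kcal/mol in electronic energy above the separated molecules at B3LYP/def2-SVP//B3LYP-D3(BJ)/def2-SVP in the gas phase. Beside it we put a reaction energy of -65.2 kcal/mol in electronic energy between the separate, relaxed molecules of the two sides at B3LYP/def2-SVP//B3LYP-D3(BJ)/def2-SVP in the gas phase. At B3LYP-D3(BJ)/def2-SVP, in electronic energy, the D3(BJ) dispersion term lowers the barrier, counted from the separated molecules, by 6.6 kcal/mol.

Now we move on to M06-2X/6-31G(d). This single point comes out as a barrier that comes to 12.1 kcal/mol in electronic energy above the separated molecules at M06-2X/6-31G(d)//B3LYP-D3(BJ)/def2-SVP in the gas phase. The two ends of the step are separated by a reaction energy of -79.3 kcal/mol in electronic energy between the separate, relaxed molecules of the two sides at M06-2X/6-31G(d)//B3LYP-D3(BJ)/def2-SVP in the gas phase. Set against B3LYP-D3(BJ)/def2-SVP, M06-2X/6-31G(d)//B3LYP-D3(BJ)/def2-SVP raises the barrier, counted from the separated molecules, by 2.5 kcal/mol; both barriers are in electronic energy in the gas phase.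

We keep that name and change the basis set, to M06-2X/6-311+G(d,p). Here we write a barrier that comes to 13.2 kcal/mol in electronic energy above the separated molecules at M06-2X/6-311+G(d,p)//B3LYP-D3(BJ)/def2-SVP in the gas phase. The entry beside it is a reaction energy of -75.2 kcal/mol in electronic energy between the separate, relaxed molecules of the two sides at M06-2X/6-311+G(d,p)//B3LYP-D3(BJ)/def2-SVP in the gas phase. Set against B3LYP-D3(BJ)/def2-SVP, M06-2X/6-311+G(d,p)//B3LYP-D3(BJ)/def2-SVP raises the barrier, counted from the separated molecules, by 3.6 kcal/mol; both barriers are in electronic energy in the gas phase.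

That leaves PBE0-D3(BJ)/def2-TZVP on our list. The single point there yields a barrier that comes to 11.1 kcal/mol in electronic energy above the separated molecules at PBE0-D3(BJ)/def2-TZVP//B3LYP-D3(BJ)/def2-SVP in the gas phase. Its entry for the two ends is a reaction energy of -77.0 kcal/mol in electronic energy between the separate, relaxed molecules of the two sides at PBE0-D3(BJ)/def2-TZVP//B3LYP-D3(BJ)/def2-SVP in the gas phase. Set against B3LYP-D3(BJ)/def2-SVP, PBE0-D3(BJ)/def2-TZVP//B3LYP-D3(BJ)/def2-SVP raises the barrier, counted from the separated molecules, by 1.5 kcal/mol; both barriers are in electronic energy in the gas phase.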